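The question: for the step `CC(=O)O[C:9]1=[C:7](C)[CH2:3]C[CH2:1]1>>CC(=O)O[C:9]1=[CH:1]C[CH:3]=[C:7]1C.[H][H]`, how high is the barrier, and what does the transition state look like?

At first sight the forecaster reasoned that H1 on C1 and H3 on C3 would leave together as one molecule, with the double bond shifting along the ring. The step drawn here, read from left to right, is a loss of dihydrogen from a five-membered ring (a 1,4-elimination across the ring). The ring of the reactant has five members. C9 and C7 are joined by its double bond, the ester oxygen stands on C9 and a methyl group stands on C7. C1 is the neighbour of C9, and C3 is the neighbour of C7. As drawn, H3-H1 forms, while H3-C3 and C1-H1 break. C7-C9 drops to a single bond, and both C9-C1 and C3-C7 rise to double bonds. The bond to the ester oxygen and the bond to the methyl carbon are drawn alike on both sides.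

The forecaster pictured one cyclic transition state that holds both carbons and both hydrogens. It reasoned that the reaction should be strongly endothermic, because two strong carbon-hydrogen bonds would go and only one hydrogen-hydrogen bond and one further pi bond would come in their place. The ester group and the methyl group were thought to matter only indirectly, as donors into the forming diene. The forecaster concluded that this uphill trade would fix the height of the barrier, and that the two groups would trim it. The forecaster argued that a clearly uphill step should have a late transition state resembling the products. It expected H3-H1 to be nearly made there, stretched only modestly past free dihydrogen. It expected H3-C3 to be well extended at the same point.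

Now to the calculation, where energies are given in electronic energy at ωB97M-V/def2-TZVP//B3LYP-D3(BJ)/def2-SVP in the gas phase and a barrier is counted from the reactant at its lowest located minimum, unless something else is named. The balance of the whole step comes to a 33.3 kcal/mol reaction energy between the separate, relaxed molecules of the two sides, in electronic energy at ωB97M-V/def2-TZVP//B3LYP-D3(BJ)/def2-SVP in the gas phase. For the climb to the transition state, with the saddle point and the minima on both sides kept as optimised at B3LYP-D3(BJ)/def2-SVP, the barrier in electronic energy above the reactant at its lowest located minimum in the gas phase comes to 62.2 kcal/mol at B3LYP-D3(BJ)/def2-SVP, 65.2 kcal/mol at B3LYP-D3(BJ)/6-31G(d), 62.7 kcal/mol at PBE0-D3(BJ)/def2-SVP, 68.0 kcal/mol at ωB97X-D/def2-SVP and 66.7 kcal/mol at ωB97M-V/def2-TZVP. On the height of this barrier, the blind forecast of 62.0 kcal/mol for the barrier in electronic energy above the reactant at its lowest located minimum at ωB97M-V/def2-TZVP//B3LYP-D3(BJ)/def2-SVP in the gas phase was 4.7 kcal/mol too low.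

Does a surrounding medium alter the climb? At B3LYP-D3(BJ)/def2-SVP, in electronic energy, the SMD (solvation model based on density) continuum model of acetonitrile in place of the gas phase moves the barrier, counted from the reactant at its lowest located minimum, by 0.2 kcal/mol: the two values count as about the same. The nonpolar case reads alike in form: at B3LYP-D3(BJ)/def2-SVP, in electronic energy, the SMD (solvation model based on density) continuum model of toluene in place of the gas phase moves the barrier, counted from the reactant at its lowest located minimum, by 0.3 kcal/mol: the two values count as about the same.

Next comes the geometry of the bonds to hydrogen. The reactant starts with an H3-C3 distance of 1.11 Å at the reactant end of the path and a C1-H1 distance of 1.11 Å. On the C3 side the optimised structure has an H3-C3 distance of 1.57 Å at the transition state. The forecast of 1.48 Å for H3-C3 was 0.09 Å too short, which counts as a hit. On the C1 side stands a C1-H1 distance of 1.57 Å, and H3-C3 at the transition state, 1.57 Å, and C1-H1, 1.57 Å, are about the same. Between the two hydrogens the calculation places an H3-H1 distance of 1.00 Å at the transition state. The forecast of 0.98 Å for H3-H1 was 0.02 Å too short, which counts as a hit. The free molecule then has an H3-H1 distance of 0.76 Å at the product end of the path.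

Bond orders and charges give the second view of the structure, and charges are IAO charges and bond orders are Wiberg bond orders in the IAO basis, at B3LYP-D3(BJ)/def2-SVP. The three bonds that form or break show H3-H1 with a bond order of 0.48 at the transition state, H3-C3 with a bond order of 0.40 and C1-H1 with a bond order of 0.40. Within the ring the structure has C3-C7 with a bond order of 1.37, C9-C1 with a bond order of 1.34 and C7-C9 with a bond order of 1.40. The two hydrogens start with a charge of 0.12 e on H3 at the reactant end of the path and a charge of 0.12 e on H1. They reach a charge of 0.00 e on H3 at the transition state and a charge of 0.01 e on H1. Their carbons start with a charge of -0.24 e on C3 at the reactant end of the path and a charge of -0.26 e on C1. These carbons then stand at a charge of -0.16 e on C3 at the transition state and a charge of -0.19 e on C1.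

How far has each bond come? H3-H1 stands at 48% of its change in bond order. Of the two bonds to carbon, H3-C3 stands at 58% of its change in bond order, and C1-H1 stands at 57% of its change in bond order. H3-C3 and C1-H1 are about equally far along at the transition state. Along the path H3-C3 and C1-H1 change together, and along the path the bonds change in one stage. The three forming and breaking bonds have made 54% of their change in bond order on average at the transition state. The blind forecast that the transition state would be late does not hold: this is a central transition state.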